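`s1ccnc1NCc1c[cH:1][c:6]([NH:2][C:4]([CH2:7][C:8](C)(C)C)=[O:5])cc1`

Beside the bond C4-N2 sit, on the carbon side, the carbonyl oxygen O5 and the methylene C7, which carries a tert-butyl group through C8; on the nitrogen side sit the hydrogen H2 and the benzene ring at C6, whose para position bears a methylene linked through an amine nitrogen to a thiazole ring. The molecule is drawn here: `s1ccnc1NCc1c[cH:1][c:6]([NH:2][C:4]([CH2:7][C:8](C)(C)C)=[O:5])cc1`. No bond forms or breaks: this is a rotation about the bond from carbon to nitrogen of an N-aryl amide. The atoms O5, C4, N2, H2 and C6 form the turning unit, while the tert-butyl arm and the ring ride on its two ends. Behind the energies and structures stands the neural network potential OrbMol v2. The drawing leaves several questions open. Which group on nitrogen ends up facing O5? How far does C4-N2 stretch on the way over? Does nitrogen stay in one plane or fold? Do the neighbouring arms stay still, or do they turn along with the amide? What does the crossing cost, and where does the end lie?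

C6 and H2 trade places: C6 is on the side of O5 in the form it leaves, H2 in the form it reaches. At the saddle point the dihedral angle O5-C4-N2-H2 comes to 69°; it is about 180° in the form it leaves and about 5° in the form it reaches. The torsion angle O5-C4-N2-C6 goes from about 0° through -60° in the transition structure to about 175°. At the saddle point C6 and H2 straddle the carbonyl plane and lean toward O5. C4-N2 is 1.37 Å in the form it leaves, 1.45 Å in the transition state and 1.37 Å in the form it reaches. The angle sum at N2 is 360° in the form it leaves, about 340° in the transition state and 360° in the form it reaches. A turn about C7-C4 comes with the motion: the torsion angle C8-C7-C4-O5 runs from about 75° in the form it leaves to 2° at the saddle and to about 55° in the form it reaches. A turn about N2-C6 comes with the motion: the departure from flat about N2-C6 reads about 30° at the saddle, against about 0° in the form it leaves and about 80° in the form it reaches.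

Energies are gas-phase electronic energy, counted from the starting minimum, except where stated. The motion crosses a barrier of 16.2 kcal/mol in electronic energy and a barrier of 15.5 kcal/mol in free energy at 298 K, Grimme's treatment of low modes. The path was traced from one initial conformer. Counted from the start, the final form is 3.4 kcal/mol higher in electronic energy, and in free energy at 298 K the end lies at 3.1 kcal/mol against the start. The potential stands in for ωB97M-V/def2-TZVPD. The final form faces a return barrier of 12.8 kcal/mol in electronic energy. Just one of the two paths over the top was calculated.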